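Start with the bonds that have to be made and broken, and read them off the labels in this reaction: `CN(C)C(=O)[C:1]1=[CH:8][C@H:3](C)[O:9][C:2](=O)[CH2:4]1>>CN(C)C(=O)[C:1](/[CH:8]=[CH:3]\C)=[CH2:4].O=[C:2]=[O:9]`. The step drawn here, read from left to right, is a retro-hetero-Diels-Alder loss of carbon dioxide from a 3,6-dihydro-2-pyranone to a diene.

What has to break? Two bonds, C4-C2 and C3-O9, and both lie in the ring of the reactant, `C[C@H:3]1[CH:8]=[C:1](C(=O)N(C)C)[CH2:4][C:2](=O)[O:9]1`. Which ring is that? Walk round it and you count six atoms: C1, C8, C3, O9, C2 and C4. C1 and C8 carry the one carbon-carbon double bond of the ring. C1 bears the dimethylamide group, and C8 bears a single hydrogen. C3 is the stereocentre, with a hydrogen and a methyl group on it besides its ring neighbours C8 and O9. O9 is the ring oxygen, linking C3 to C2. C2 is the carbonyl carbon, and C4 is the methylene that joins C2 to C1.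

What has to be made? Here you find no pair of atoms that were apart in the reactant and end up bonded. Instead, bonds already in place change their order. C4-C1 rises to a double bond, C8-C3 rises to a double bond, and O9-C2 rises to a double bond, while C1-C8 drops to a single bond.

And what do you have at the end? The ring is gone, and there are two molecules. C2 departs with O9 and its carbonyl oxygen as carbon dioxide, `O=C=O`. The rest is the open-chain diene `[CH2:4]=[C:1](/[CH:8]=[CH:3]\C)C(=O)N(C)C`, where C1 bears the dimethylamide group and a methylene end at C4, and the new C8-C3 double bond is drawn with C1 and the methyl group cis.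

Barriers from the reactant at its lowest located minimum, in electronic energy, in the gas phase, on geometries optimised at B3LYP-D3(BJ)/def2-SVP. This step's barrier reads 42.5 kcal/mol at B3LYP/def2-SVP and 40.4 kcal/mol at B3LYP-D3(BJ)/def2-SVP, a move by -2.1 kcal/mol. The class's own record, 476 steps computed alike: a median move of -1.0 kcal/mol, eight of ten from -1.7 kcal/mol to -0.1 kcal/mol: this step lies under the lower end of that span. For a next step of this class computed alike: add the class's median to the barrier at B3LYP/def2-SVP and allow for 0.9 kcal/mol: so near the sum came to the barrier at B3LYP-D3(BJ)/def2-SVP in eight of ten or more of these steps. Tried on this step: 41.5 kcal/mol expected, 40.4 kcal/mol found at B3LYP-D3(BJ)/def2-SVP: off by 1.1 kcal/mol, outside the allowance.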